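Note to self on the ethane insertion. The forecaster's first thought was that the dipole should split a carbon-hydrogen bond of the alkane across its two ends. What the drawing shows is `C[C-:9]=[N+:6]=[C:1](C)C.C[CH3:4]>>C/[CH:9]=[N:6]/[C:1](C)(C)[CH2:4]C`. C9-H4 forms, C1-C4 forms, and C4-H4 breaks. N6 stays between C9 and C1 throughout. For naming, partner A is `C[C-:9]=[N+:6]=[C:1](C)C`, which bears C1, N6 and C9, and partner B is `C[CH3:4]`, which bears H4 and C4.

The forecaster reasoned that the alkane bond would be a poor partner. It thought that nothing on the alkane side could stabilise partial charge at the saddle point. The forecaster also argued that the two methyl groups on C1 should make it costly to bring C4 close. From these points the forecaster expected the barrier to be a large one for this dipole. On geometry, the forecaster reasoned that the light hydrogen would move readily toward C9, so that C9-H4 should be somewhat stretched beyond a normal bond. The forecaster thought that the heavy atoms would be slow to move, and it expected C1-C4 to remain a long contact. Weighing one developed bond against one undeveloped bond, the forecaster judged that the transition state would be central.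

Now the calculation, geometry before energies. The hydrogen in flight is the thing to look at, and the optimised saddle point has C9-H4 measuring 1.37 Å at the transition state, next to C4-H4 measuring 1.43 Å. On that hydrogen contact, the forecast of 1.35 Å for C9-H4 is 0.02 Å shorter than the calculated value and counts as a hit. For reference, the ends of the path have C4-H4 measuring 1.10 Å at the reactant end of the path and C9-H4 measuring 1.11 Å at the product end of the path. Then the carbon-carbon contact: the same structure shows C1-C4 measuring 2.53 Å at the transition state, against C1-C4 measuring 1.55 Å at the product end of the path. The blind forecast of 2.35 Å for C1-C4 at the transition state is 0.18 Å shorter than the calculated value.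

The vibration at the saddle point is worth writing down too. There is a single imaginary frequency of 1480i cm-1. Within that mode, C4-H4 makes up 56% of the stretching of the three forming and breaking bonds in the imaginary mode, C9-H4 makes up 44% of the stretching of the three forming and breaking bonds in the imaginary mode, and C1-C4 makes up 0% of the stretching of the three forming and breaking bonds in the imaginary mode.

Energies next, and the convention needs fixing once: unless something else is named, an energy here is an electronic energy at ωB97M-V/def2-TZVP on geometries from B3LYP-D3(BJ)/def2-SVP in the gas phase, and a barrier is counted from the complex of the two partners. What does it cost to bend each partner into shape? Here the electronic distortion energy of partner A at B3LYP-D3(BJ)/def2-SVP in the gas phase, 28.5 kcal/mol, is smaller than that of partner B, 32.8 kcal/mol. Set against these costs is an electronic interaction energy of -27.9 kcal/mol between the two distorted partners at the transition state at B3LYP-D3(BJ)/def2-SVP in the gas phase. The exit from the saddle point leads to a reaction energy of -44.9 kcal/mol in electronic energy between the minima at the two ends of the path at ωB97M-V/def2-TZVP//B3LYP-D3(BJ)/def2-SVP in the gas phase. For the climb itself, across the three methods, the barrier in electronic energy above the complex of the two partners in the gas phase, always with the saddle point and the minima on both sides as optimised at B3LYP-D3(BJ)/def2-SVP, comes to 37.0 kcal/mol at B3LYP-D3(BJ)/def2-SVP, 40.8 kcal/mol at M06-2X/def2-TZVP and 39.3 kcal/mol at ωB97M-V/def2-TZVP. Regarding the height, the blind forecast of 34.0 kcal/mol for the barrier in electronic energy above the complex of the two partners at ωB97M-V/def2-TZVP//B3LYP-D3(BJ)/def2-SVP in the gas phase lies 5.3 kcal/mol under the calculated value.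

Last question: where along the change does the saddle point sit? A definition is needed beforehand: bond orders are Wiberg bond orders in the IAO basis and charges are IAO charges, at B3LYP-D3(BJ)/def2-SVP. For the hydrogen pair, C9-H4 has made 54% of its change in bond order at the transition state and C4-H4 has made 53% of its change in bond order. For the carbon pair, C1-C4 has made 32% of its change in bond order. Over the whole set, the three forming and breaking bonds have made 46% of their change in bond order on average. As to the position, the blind forecast that the transition state would be central holds: the transition state is central.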